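Look at the bonds in `c1n[cH:1][n:7][n:3][cH:9]1.c1ccc(CC[C:5]#[CH:2])cc1>>c1ccc(CC[c:5]2[cH:1]nc[cH:9][cH:2]2)cc1.[N:3]#[N:7]`: C9-C2 and C1-C5 have to form, while C9-N3 and N7-C1 have to break. On the left, C9 and C1 stand across the six-membered ring from each other, with N3 and N7 bonded to each other on one side between them. The alkyne brings C2, which carries a hydrogen, and C5, which carries the chain ending in the phenyl ring. On the right, N3 and N7 have left as dinitrogen, and C5, C1, C9 and C2 belong to a new six-membered ring with one nitrogen. What does the calculation find on the way between these two sides? The step drawn here, read from left to right, is a Diels-Alder reaction of a triazine or pyridazine with an alkyne in which dinitrogen leaves in the same kinetic step. From the saddle point the path followed at this level leads down to the aromatic ring and dinitrogen and passes the bicyclic adduct's geometry without stopping at a minimum.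

The saddle point and the minima on both sides were optimised at B3LYP-D3(BJ)/def2-SVP, and every other level in this case is a single point on those geometries. You now have two questions. How high is the barrier at each level? And how far does each level shift it from the value at the level of the optimisation?

For the energies, the level is B3LYP-D3(BJ)/def2-SVP in the gas phase, the energies are given in electronic energy and a barrier is counted from the separated molecules, unless something else is named. Start where the structures were made: the calculation puts the saddle point at a barrier of 17.2 kcal/mol in electronic energy above the separated molecules at B3LYP-D3(BJ)/def2-SVP in the gas phase. For the complete step you have a -100.3 kcal/mol reaction energy in electronic energy between the separate, relaxed molecules of the two sides at B3LYP-D3(BJ)/def2-SVP in the gas phase.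

Now keep the structures and change the level. What does PBE0-D3(BJ)/def2-SVP give? On those same geometries you get a barrier of 14.2 kcal/mol in electronic energy above the separated molecules at PBE0-D3(BJ)/def2-SVP//B3LYP-D3(BJ)/def2-SVP in the gas phase. Across the complete step it gives a -101.9 kcal/mol reaction energy in electronic energy between the separate, relaxed molecules of the two sides at PBE0-D3(BJ)/def2-SVP//B3LYP-D3(BJ)/def2-SVP in the gas phase. And the shift? In electronic energy in the gas phase, the change from B3LYP-D3(BJ)/def2-SVP to PBE0-D3(BJ)/def2-SVP//B3LYP-D3(BJ)/def2-SVP lowers the barrier, counted from the separated molecules, by 3.0 kcal/mol.

Take ωB97X-D/def2-TZVP next, on the same geometries. Here you find a barrier of 24.0 kcal/mol in electronic energy above the separated molecules at ωB97X-D/def2-TZVP//B3LYP-D3(BJ)/def2-SVP in the gas phase. The complete step stands at a -101.2 kcal/mol reaction energy in electronic energy between the separate, relaxed molecules of the two sides at ωB97X-D/def2-TZVP//B3LYP-D3(BJ)/def2-SVP in the gas phase. What is the shift this time? In electronic energy in the gas phase, the change from B3LYP-D3(BJ)/def2-SVP to ωB97X-D/def2-TZVP//B3LYP-D3(BJ)/def2-SVP raises the barrier, counted from the separated molecules, by 6.8 kcal/mol.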